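The bonds to be made and broken can be read off `C1CC12[CH:4]=[CH:8][CH:1]=[CH:9]2.C=C[CH:2]=[O:6]>>C=C[C@@H:2]1[C@@H:4]2C3(CC3)[C@@H:9]([CH:1]=[CH:8]2)[O:6]1`. As drawn, from left to right, this step is a hetero-Diels-Alder reaction of a diene with a heterodienophile. Two bonds form: C4-C2 and C9-O6. C2-O6 drops to a single bond, C4-C8 drops to a single bond, C1-C9 drops to a single bond, and C8-C1 rises to a double bond. The diene `[CH:8]1=[CH:4]C2([CH:9]=[CH:1]1)CC2` is a cyclopentadiene ring with C4-C8 and C1-C9 as its two double bonds, joined through C8-C1. Its fifth ring atom, which carries no label, is a quaternary carbon that also belongs to a cyclopropane ring, and it is bonded to both diene ends, C4 and C9, each of which bears one hydrogen. The partner `C=C[CH:2]=[O:6]` is acrolein: C2-O6 is its aldehyde carbonyl, and C2 bears a hydrogen and a vinyl group. The product `C=C[C@H:2]1[O:6][C@@H:9]2[CH:1]=[CH:8][C@H:4]1C21CC1` has a new bridge of C2 and O6 between C4 and C9, and C2 now bears O6, C4, the vinyl group and a hydrogen. At the saddle point the six reacting atoms form a ring, and the transition state is exo, with the vinyl group as reference. Both barriers count from the separated molecules, at B3LYP-D3(BJ)/def2-SVP in the gas phase, with geometries and harmonic frequencies of that level; in this class two molecules meet at the saddle point. At absolute zero the vibrations still hold energy, the zero-point energy; its change up to the saddle point corrects the electronic barrier. With zero-point energy the barrier of this step reads 23.9 kcal/mol, in electronic energy 22.3 kcal/mol: they differ by the correction, +1.6 kcal/mol. Four in five of 630 counted steps of the class show a correction from +1.4 kcal/mol to +2.5 kcal/mol, median +2.0 kcal/mol; this step's correction lies inside that range. An estimate for a further step of the class: its electronic barrier and 2.0 kcal/mol on top, give or take 0.6 kcal/mol; at least four counted steps in five bear that out. Here: 24.3 kcal/mol by the sum, 23.9 kcal/mol by the calculation: 0.4 kcal/mol apart, inside the margin.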